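`C1C[C:3]12C[O:6][CH2:8]2`

Two bonds have to break, C8-H8 and C3-C8, and one bond, C3-H8, has to form. The whole step is `C1C[C:3]12C[O:6][CH2:8]2>>C1C[CH:3]1C[O+:6]=[CH-:8]`.

What does the starting molecule look like? In `C1C[C:3]12C[O:6][CH2:8]2` the atom C3 is a spiro carbon, shared by a three-membered carbon ring and a four-membered ring that holds O6. C8 is a ring methylene, bonded to both C3 and O6, and H8 is one of its hydrogens.

What is left when these bonds have changed? The C3-C8 bond breaks, so the four-membered ring is open. The former H8 sits on C3, and the three-membered carbon ring is still there. In `[CH-:8]=[O+:6]C[CH:3]1CC1` the atom C8 keeps one hydrogen and has O6 as its only heavy neighbour. As drawn, O6-C8 rises to a double bond, with a formal positive charge on O6 and a formal negative charge on C8.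

Which atoms take part at the saddle point? C3, C8 and H8 form a three-membered ring of reacting atoms there, and the changing bond O6-C8 lies outside that ring.

How high is the saddle point, and how does the number depend on the level at which it is evaluated? A convention is needed beforehand: energies are given in electronic energy at B3LYP-D3(BJ)/def2-SVP in the gas phase, unless something else is named, and a barrier is counted from the minimum at the reactant end of the path.

What do the geometry's own level and the two single-point levels give for the climb? In the calculation, on the geometries optimised at B3LYP-D3(BJ)/def2-SVP, the saddle point's and those of the minima on both sides, the barrier in electronic energy above the minimum at the reactant end of the path in the gas phase comes to 86.0 kcal/mol at B3LYP-D3(BJ)/def2-SVP, 86.2 kcal/mol at B3LYP/def2-SVP and 87.1 kcal/mol at M06-2X/def2-TZVP.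

What does the dispersion term do to this number? Here, at B3LYP-D3(BJ)/def2-SVP, in electronic energy, the D3(BJ) dispersion term moves the barrier, counted from the minimum at the reactant end of the path, by 0.2 kcal/mol, which counts as about the same.

And the change to the other functional with its own basis set? According to the single points, going from B3LYP-D3(BJ)/def2-SVP to M06-2X/def2-TZVP//B3LYP-D3(BJ)/def2-SVP, in electronic energy in the gas phase, raises the barrier, counted from the minimum at the reactant end of the path, by 1.1 kcal/mol.

Where does the product end lie? The geometry's own level yields a reaction energy in electronic energy between the minima at the two ends of the path at B3LYP-D3(BJ)/def2-SVP in the gas phase that comes to 45.5 kcal/mol.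

With the dispersion term left out, the single points yield a reaction energy in electronic energy between the minima at the two ends of the path at B3LYP/def2-SVP//B3LYP-D3(BJ)/def2-SVP in the gas phase that comes to 45.1 kcal/mol.

For the remaining level the computed result is a reaction energy in electronic energy between the minima at the two ends of the path at M06-2X/def2-TZVP//B3LYP-D3(BJ)/def2-SVP in the gas phase that comes to 44.8 kcal/mol.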